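`[BH3-:3][NH3+:9].CC(C)C[C:1](C(F)(F)F)=[O:7]>>[BH2:3][NH2:9].CC(C)C[C@@H:1](C(F)(F)F)[OH:7]`

`[BH3-:3][NH3+:9].COc1cccc([C:1](C(F)(F)F)=[O:7])c1>>[BH2:3][NH2:9].COc1cccc([C@@H:1](C(F)(F)F)[OH:7])c1`

The pair shown is made of two reactions of a single class: from left to right as drawn, a transfer of two hydrogens from an amine borane to a carbonyl group each time.

The isobutyl member and the 3-methoxyphenyl member have one and the same amine borane on their left-hand side, with B3 bonded to N9, three hydrogens on the boron and three on the nitrogen. Beside it stands a ketone in each case, whose carbonyl carbon C1 carries a trifluoromethyl group and is double-bonded to O7. The right-hand side of each also holds two molecules: a boron-nitrogen compound with two hydrogens on B3 and two on N9, and a secondary alcohol, with a hydrogen on C1 and another on O7. C1 is drawn there with a defined configuration. The right-hand side has two bonds that the left-hand side lacks, H9-O7 and H3-C1. Two bonds of the left-hand side are gone, H9-N9 and B3-H3. C1-O7 drops to a single bond.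

The one group that differs is the remaining substituent on C1. In the isobutyl member it is an isobutyl group, joined to C1 through its methylene carbon. In the 3-methoxyphenyl member it is a benzene ring joined to C1 through a ring carbon, with a methoxy group at the meta position of the ring. On both sides of each reaction the group sits directly on C1, one of the atoms whose bonds change. The branch point of the isobutyl group and the methoxy group on the ring lie further off.

One definition serves both members: right-hand side less left-hand side, taken between the separate, relaxed molecules of the two sides; gas phase and electronic energy are common to the four reaction energies; the same structures, those optimised at B3LYP-D3(BJ)/def2-SVP, are used at both levels; reaction energies are ranked with their signs, the more negative being the lower, and not ranked at 1.0 kcal/mol or less apart.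

The isobutyl member's reaction energy at B3LYP/def2-SVP amounts to -25.6 kcal/mol, the 3-methoxyphenyl member's to -22.8 kcal/mol; the isobutyl member's reaction energy is the lower of the two, by 2.8 kcal/mol.

The isobutyl member has a reaction energy of -26.1 kcal/mol at B3LYP-D3(BJ)/def2-SVP, the 3-methoxyphenyl member one of -23.2 kcal/mol: a difference of 2.9 kcal/mol, and the isobutyl member lies lower.

Subtracting the isobutyl member's reaction energy from the 3-methoxyphenyl member's gives the energy of a formal exchange: the 3-methoxyphenyl member's reaction forwards, the isobutyl member's backwards.

The isobutyl member's reaction energy shifts by -0.5 kcal/mol between B3LYP/def2-SVP and B3LYP-D3(BJ)/def2-SVP; the 3-methoxyphenyl member's shifts by -0.4 kcal/mol; the difference reads +2.8 kcal/mol at B3LYP/def2-SVP and +2.9 kcal/mol at B3LYP-D3(BJ)/def2-SVP and so changes by 0.1 kcal/mol.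

In this class, where 271 pairs of 249 reactions are counted, signs aside, the median is 0.5 kcal/mol for a reaction energy's shift and 0.3 kcal/mol for a difference's change, and 0.6 kcal/mol bounds the change in eight pairs out of ten; of 202 pairs with a lower member at B3LYP/def2-SVP, that member is still the lower at B3LYP-D3(BJ)/def2-SVP in 187, the other one in none, and the call is too close in 15; this pair is part of that count.

If a further pair from the class is to be judged, estimate the difference at B3LYP-D3(BJ)/def2-SVP by the one at B3LYP/def2-SVP; eight times out of ten the two lie within 0.6 kcal/mol; the ranking is kept in 187 of 202 ranked pairs; one reaction energy alone shifts by 0.5 kcal/mol in the median, more than the 0.3 kcal/mol of a difference but short of double; whether either level is right in itself, these counts do not say.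

Carried over unchanged, this pair's difference would be off by 0.1 kcal/mol, within the 0.6 kcal/mol allowed; and the isobutyl member keeps the lower reaction energy from B3LYP/def2-SVP to B3LYP-D3(BJ)/def2-SVP.

How often such an estimate holds was counted on some computed cases of the class; for further cases it may hold less often.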